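What could the forecaster see, and what was hidden? It had the two reactants, `C[N:7](C)[OH:8]` and `C[NH:4]CN`, and the two products, `C[NH:7]C` and `C[N@H+:4](CN)[O-:8]`. It was also told which bonds change: N4-O8 forms, N7-H8 forms, O8-H8 breaks and N7-O8 breaks. As drawn, the second product carries a formal positive charge on N4 and a formal negative charge on O8. Hidden from it was every number of the calculation.

How did it reason toward a barrier? The forecaster reasoned that the nitrogen-oxygen bond to be broken is a plain single bond with nothing to activate it. It reasoned that N7 becomes a usable leaving group only once it has taken up H8. The forecaster thought that N4 is a fair nucleophile but that it attacks a neutral oxygen with weak polarisation. The three-centre arrangement of the hydrogen shift was expected to add to the cost. From all this the step was expected to be hard.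

How did it reason toward the look of the transition state? The forecaster argued that a charge-separated product without any surrounding medium should make the step cost energy. It concluded that the transition state should be late. The nitrogen-oxygen bond N7-O8 was therefore expected to be stretched beyond its usual length, and the oxygen-hydrogen bond O8-H8 was expected to be stretched as well.

What has to be known before any number can be weighed? Whose numbers they are, and of what kind.

The RGD1 data set reports no path followed from this saddle point at a DFT level; it assigned the saddle point to this reaction with a trained classifier. The saddle point and the energies are the set's: electronic energies at B3LYP-D3/TZVP in the gas phase, each side as the set optimised it, each molecule on its own. Ours, at B3LYP-D3(BJ)/def2-SVP on the set's geometries, are the bond orders (Wiberg, IAO basis) and the IAO charges.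

The geometry of the saddle point is the thing to ask about now, bond by bond. For the nitrogen-oxygen bond that breaks, the optimised structure has N7-O8 measuring 1.98 Å at the transition state. On that distance: the forecast of 1.90 Å for N7-O8 came out 0.08 Å too short, which counts as a hit. What of the hydrogen and the oxygen it is bonded to in the reactant? The same structure shows O8-H8 measuring 1.12 Å at the transition state. The forecast of 1.30 Å for O8-H8 came out 0.18 Å too long. The two forming bonds complete the picture, with N4-O8 measuring 1.99 Å and N7-H8 measuring 1.24 Å.

A length alone does not say what share of a bond's change it stands for. The bond orders speak to that: N7-O8 has made 39% of its change in bond order, and O8-H8 has made 43% of its change in bond order. For the forming pair, N4-O8 has made 30% of its change in bond order, and N7-H8 has made 43% of its change in bond order. Over all of them, on average the four forming and breaking bonds stand at 39% of their change in bond order. As to where the saddle point stands between the two sides, the blind forecast that the transition state would be late does not hold: the saddle point is early.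

How do the two sides compare in energy? The calculation gives a reaction energy of 13.5 kcal/mol. The back reaction has a reverse barrier above the separate products that comes to 38.2 kcal/mol. And how high is the forward climb? The data set's energies amount to a 51.7 kcal/mol barrier above the separate reactants. Against this height, the blind forecast of 40.0 kcal/mol for the barrier came out 11.7 kcal/mol too low.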